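Start with the bonds to be made and broken, and read their labels off the drawing: `C=C/[CH:2]=[N+:8](/C)[O-:3].C[N:6]=[CH2:5]>>C=C[C@H:2]1[N:8](C)[O:3][N:6](C)[CH2:5]1`. The step drawn here, read from left to right, is a 1,3-dipolar cycloaddition of a nitrone to an imine. This way round is one of two ways in which these two partners could add; calculation alone does not settle which way such partners take in an experiment.

What do you have on the left? One molecule is the nitrone: C2 is double-bonded to N8, and N8 carries a methyl group and O3, with a positive formal charge on N8 and a negative one on O3. C2 also bears a hydrogen and a vinyl group. Its partner is the imine, where C5 is a methylene end double-bonded to N6, and N6 carries a methyl group.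

Which bonds are new? C2-C5 forms between the two carbons, and O3-N6 forms between the oxygen and the imine nitrogen. And the double bonds? C2-N8 drops to a single bond, and C5-N6 drops to a single bond. What do you have on the right? You have one molecule, a five-membered ring of C2, N8, O3, N6 and C5, with both formal charges gone and C2 a stereocentre.

The two levels differ in how the energy is computed, not in the structures: the geometries are those of B3LYP-D3(BJ)/def2-SVP; reaction energies are differences between the separate, relaxed molecules of the two sides; the energies are electronic, in the gas phase. At B3LYP-D3(BJ)/def2-SVP this step's reaction energy is 8.4 kcal/mol; at ωB97M-V/def2-TZVP it is 2.1 kcal/mol: a shift of -6.3 kcal/mol. For this class (73 counted steps), the shift has its median at -2.9 kcal/mol; -5.4 kcal/mol to -1.5 kcal/mol holds eight of ten; this step is not among those counted; it lies under that span. On a further step of the class, the reaction energy at ωB97M-V/def2-TZVP is estimated as the one at B3LYP-D3(BJ)/def2-SVP less 2.9 kcal/mol, give or take 2.5 kcal/mol (how far that span reaches from its median); it is the shift's spread that the margin measures: how near either level comes to the true value is another matter. Applied to this step, the rule turns 8.4 kcal/mol into 5.5 kcal/mol (less 2.9 kcal/mol), where ωB97M-V/def2-TZVP gives 2.1 kcal/mol; the two values lie 3.4 kcal/mol apart, outside the margin.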